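What does the transition state look like for `Fc1ccc([N:9]=[N+:5]=[N-:1])cc1.CO[C:8]#[CH:4]>>CO[c:8]1[n:9](-c2ccc(F)cc2)[n:5][n:1][cH:4]1`, and how high is the barrier to it?

On first sight of the two structures the forecaster pictured the azide unit closing across the triple bond in one pass. Let us read the drawing before we follow that thought any further. A para-fluorophenyl group sits on N9 and a methoxy group sits on C8. In the product these two atoms are neighbours in a five-membered ring that runs C8, N9, N5, N1, C4 and back to C8. Two bonds form, N9-C8 and N1-C4.

The step drawn here, read from left to right, is a 1,3-dipolar cycloaddition of an azide to an alkyne.

To keep the two molecules apart, partner A is `[N-:1]=[N+:5]=[N:9]c1ccc(F)cc1`, which bears N1, N5 and N9, and partner B is `[CH:4]#[C:8]OC`, which bears C4 and C8.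

Now we can follow the forecaster's reasoning step by step. The forecaster reasoned that the oxygen lone pair at C8 would push electron density onto C4. It reasoned that partner B should then act as the electron-rich partner, with its highest-occupied character on C4. Partner A was thought to be the electron-poorer one, with its empty low-lying orbital weighted on N1. The forecaster concluded that the main interaction would run from C4 to N1. The forecaster expected N1-C4 to be the shorter of the forming bonds at the transition state. It expected N9-C8 to be the longer one because C8 would be the less nucleophilic end and N9 the less receptive one.

For the height of the barrier, the forecaster argued that the linear azide would have to bend and the alkyne would have to lose triple-bond character before the new bonds paid back. It reasoned that the methoxy group and the aryl azide would narrow the frontier gap and trim that cost. The forecaster judged that the geometry would be roughly midway between reactants and product, a central transition state.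

Keep those guesses in mind while we open the calculation, and let me settle its terms at the outset. Here, unless the sentence names something else, read every energy as electronic energy at ωB97M-V/def2-TZVP on geometries from B3LYP-D3(BJ)/def2-SVP in the gas phase and every barrier as measured from the complex of the two partners. Also, by bond order is meant the Wiberg bond order in the IAO basis, by charge the IAO charge, at B3LYP-D3(BJ)/def2-SVP.

Take the geometry of the saddle point, which carries a single imaginary frequency of 413i cm-1. The optimised structure has N9-C8 measuring 2.18 Å at the transition state; the forecast of 2.38 Å for N9-C8 came out 0.20 Å too long. The other forming bond appears as N1-C4 measuring 2.21 Å: the forecast of 2.15 Å for N1-C4 came out 0.06 Å too short, which counts as a hit. N9-C8 at the transition state, 2.18 Å, and N1-C4, 2.21 Å, are about the same. Now look at the motion across the barrier. N9-C8 makes up 33% of the stretching of the two forming bonds in the imaginary mode, and N1-C4 makes up 67% of the stretching of the two forming bonds in the imaginary mode. Once the ring has closed, the structure has N9-C8 measuring 1.37 Å at the product end of the path and N1-C4 measuring 1.36 Å.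

Next comes the question of how far the bonds have come. The computed structure has an N9-C8 bond order of 0.25 at the transition state and an N1-C4 bond order of 0.28. Inside the partners we find an N9-N5 bond order of 1.43, an N5-N1 bond order of 2.14 and a C8-C4 bond order of 2.45. N9-C8 has made 20% of its change in bond order, and N1-C4 has made 21% of its change in bond order. On average the two forming bonds stand at 21% of their change in bond order, with a synchronicity of 0.98 at the transition state. N1-C4 and N9-C8 are about equally far along at the transition state. The blind forecast that the transition state would be central does not hold: this is an early transition state. Along the path the bonds change in one stage.

Now the energies, beginning with what the climb is made of. The 17.5 kcal/mol of electronic energy to distort partner A, the 8.4 kcal/mol of electronic energy to distort partner B and the electronic interaction energy of -13.4 kcal/mol between them add up to the barrier of 12.5 kcal/mol in electronic energy above the separated molecules at B3LYP-D3(BJ)/def2-SVP in the gas phase. Over the whole step the calculation has a reaction energy of -72.7 kcal/mol at ωB97M-V/def2-TZVP//B3LYP-D3(BJ)/def2-SVP in the gas phase, in electronic energy, between the minima at the two ends of the path. For the climb from the complex, one evaluation gives a 25.1 kcal/mol barrier at M06-2X/6-311+G(d,p)//B3LYP-D3(BJ)/def2-SVP in the gas phase, in electronic energy, above the complex of the two partners. Another gives a 25.7 kcal/mol barrier at ωB97X-D/def2-TZVP//B3LYP-D3(BJ)/def2-SVP in the gas phase, in electronic energy, above the complex of the two partners. That leaves the figure you asked about, which comes out as a 23.6 kcal/mol barrier at ωB97M-V/def2-TZVP//B3LYP-D3(BJ)/def2-SVP in the gas phase, in electronic energy, above the complex of the two partners. The blind forecast of 24.0 kcal/mol for the barrier in electronic energy above the complex of the two partners at ωB97M-V/def2-TZVP//B3LYP-D3(BJ)/def2-SVP in the gas phase came out 0.4 kcal/mol too high, which counts as a hit.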